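`[CH2:4]=[N+:2]=[N-:6].CC/[CH:9]=[CH:3]/[N+](=O)[O-]>>CC[C@H:9]1[CH2:4][N:2]=[N:6][C@@H:3]1[N+](=O)[O-]`

`[CH2:4]=[N+:2]=[N-:6].CO/[CH:9]=[CH:3]/[N+](=O)[O-]>>CO[C@H:9]1[CH2:4][N:2]=[N:6][C@@H:3]1[N+](=O)[O-]`

Read from left to right, both reactions drawn here are of one class: each is a 1,3-dipolar cycloaddition of a diazo compound to an alkene.

The single change between the two: the group on C9 is an ethyl group in the ethyl member and a methoxy group in the methoxy member, with its oxygen bonded straight to C9. Everything else in the drawings is identical. One molecule in both is diazomethane, a chain of three atoms, C4, N2 and N6, with a formal plus on N2 and a formal minus on N6. The other is a nitroalkene: C9 and C3 share the double bond, and C3 carries the nitro group, trans to the group on C9 as drawn. Two bonds form, the same two in both reactions: C4-C9 and N6-C3. No bond is lost outright. C4-N2 drops to a single bond, and C9-C3 drops to a single bond. The changed group sits directly on a reacting atom: C9 gains the bond to C4. The products are five-membered rings, running C4, N2, N6, C3, C9 and back to C4, with a nitrogen-nitrogen double bond between N2 and N6. C3 and C9 are both stereocentres as drawn.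

The barriers are given in electronic energy, in the gas phase; either member's barrier starts from the separated molecules; a gap is called only where it is larger than 1.0 kcal/mol; one set of geometries, from B3LYP-D3(BJ)/def2-SVP, serves both levels. The ethyl member's barrier stands at 13.6 kcal/mol and the methoxy member's at 18.1 kcal/mol at B3LYP/def2-SVP: the two lie 4.5 kcal/mol apart, and the ethyl member has the lower barrier. For the ethyl member the barrier at B3LYP-D3(BJ)/def2-SVP is 7.1 kcal/mol, for the methoxy member it is 11.6 kcal/mol: the ethyl member has the lower barrier, by 4.5 kcal/mol. Between B3LYP/def2-SVP and B3LYP-D3(BJ)/def2-SVP the two barriers move by -6.5 kcal/mol (the ethyl member) and -6.5 kcal/mol (the methoxy member): taken as the methoxy member's barrier less the ethyl member's, the gap is +4.5 kcal/mol before the change and after, the same to the tenth. Over 122 counted pairs, made of 139 reactions of this class, a gap moves by 0.5 kcal/mol in the median where a barrier moves by 7.0 kcal/mol (sizes alone), and by 1.1 kcal/mol or less in eight pairs of ten; 102 of the pairs have a gap that is called at B3LYP/def2-SVP: at B3LYP-D3(BJ)/def2-SVP the order is kept in 97 of these, turned round in none and too close to call in 5; this pair is one of those counted. If a further pair of this class is in question, the gap at B3LYP/def2-SVP stands for the gap at B3LYP-D3(BJ)/def2-SVP, give or take 1.1 kcal/mol in eight cases of ten; the barriers themselves move at least twice as far: 7.0 kcal/mol in the median against 0.5 kcal/mol; the 1.1 kcal/mol comes from the spread of the gaps' moves and says nothing of the error of either level. For this pair the gap's move is 0.0 kcal/mol: within the 1.1 kcal/mol that covers eight cases of ten; the order of the two holds, with the ethyl member the lower at B3LYP/def2-SVP as at B3LYP-D3(BJ)/def2-SVP.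

How often such an estimate holds was counted on some computed cases of the class; for further cases it may hold less often.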